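`CC/[CH:1]=[N+:2](/C)[O-:6].C[CH:4]=[CH2:8]>>CC[C@@H:1]1[N:2](C)[O:6][CH2:8][C@H:4]1C`

`CC/[CH:1]=[N+:2](/C)[O-:6].O=C(C(F)(F)F)[CH:4]=[CH2:8]>>CC[C@@H:1]1[N:2](C)[O:6][CH2:8][C@H:4]1C(=O)C(F)(F)F`

One class holds both reactions shown: taken from left to right as drawn, either one is a 1,3-dipolar cycloaddition of a nitrone to an alkene.

The same nitrone stands on the left-hand side of both the methyl member and the trifluoroacetyl member: `CC/[CH:1]=[N+:2](/C)[O-:6]`, with a positive formal charge on N2, a negative formal charge on O6 and a double bond C1-N2. Its partner on that side is an alkene with the double bond C4-C8, in which C8 is a methylene end and C4 bears the group that varies: `C[CH:4]=[CH2:8]` in the methyl member, `O=C(C(F)(F)F)[CH:4]=[CH2:8]` in the trifluoroacetyl member. The right-hand side of each reaction is one molecule, `CC[C@@H:1]1[N:2](C)[O:6][CH2:8][C@H:4]1C` in the methyl member and `CC[C@@H:1]1[N:2](C)[O:6][CH2:8][C@H:4]1C(=O)C(F)(F)F` in the trifluoroacetyl member, built on a five-membered ring of C1, N2, O6, C8 and C4. That side has two bonds which the left-hand side lacks, C1-C4 and O6-C8. The double bonds C1-N2 and C4-C8 are gone: each drops to a single bond, and N2 and O6 carry no formal charge on the right-hand side. The one group changed between the members is the methyl group, replaced by the trifluoroacetyl group. On the left-hand side it sits on C4, an atom of the double bond C4-C8. On the right-hand side it sits on C4 as well, the ring atom that carries the new bond C1-C4.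

One definition serves both members: right-hand side less left-hand side, taken between the separate, relaxed molecules of the two sides; the structures of reactants and products were optimised once, at B3LYP-D3(BJ)/def2-SVP, and both levels use them; reaction energies are ranked with their signs, the more negative being the lower, and not ranked at 1.0 kcal/mol or less apart; the four reaction energies are electronic energies, computed for the gas phase.

At B3LYP/def2-SVP the methyl member shows a reaction energy of -20.2 kcal/mol, the trifluoroacetyl member one of -20.8 kcal/mol; the two differ by 0.6 kcal/mol: too close to call.

At B3LYP-D3(BJ)/def2-SVP, -27.2 kcal/mol is computed as the reaction energy of the methyl member, -28.9 kcal/mol as that of the trifluoroacetyl member, so that the trifluoroacetyl member lies 1.7 kcal/mol lower.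

Subtracting the methyl member's reaction energy from the trifluoroacetyl member's gives the energy of a formal exchange: the trifluoroacetyl member's reaction forwards, the methyl member's backwards.

The shifts from B3LYP/def2-SVP to B3LYP-D3(BJ)/def2-SVP are -7.0 kcal/mol (the methyl member) and -8.1 kcal/mol (the trifluoroacetyl member): the difference goes from -0.6 kcal/mol to -1.7 kcal/mol, a change of 1.1 kcal/mol.

In this class, where 542 pairs of 654 reactions are counted, one reaction energy shifts by 7.2 kcal/mol and a pair's difference by 0.6 kcal/mol (median sizes); in eight pairs out of ten the difference changes by 1.2 kcal/mol at most; ranking is possible at B3LYP/def2-SVP for 382 pairs: at B3LYP-D3(BJ)/def2-SVP the ranking comes out the same in 344, opposite in 2, too close to call in 36; this pair is one of the pairs counted for the class.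

For one more pair from the class, take the difference at B3LYP-D3(BJ)/def2-SVP to be its value at B3LYP/def2-SVP: within 1.2 kcal/mol of that value eight times out of ten; the ranking is kept in 344 of 382 ranked pairs; single reaction energies are shifted at least twice as much, 7.2 kcal/mol against 0.6 kcal/mol in the median; the 1.2 kcal/mol reflects how the differences scatter, not how accurate either level is.

For this pair the rule is off by 1.1 kcal/mol, a miss within the 1.2 kcal/mol that covers eight pairs in ten; the call is too close at B3LYP/def2-SVP; at B3LYP-D3(BJ)/def2-SVP the lower reaction energy belongs to the trifluoroacetyl member.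

How often such an estimate holds was counted on some computed cases of the class; for further cases it may hold less often.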